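`C=[CH:6][N:5](C)C.N/[N:3]=[CH:7]/N`

The bonds at stake are C6-C7, N5-N3, N5-C6 and C7-N3, and all four lie in this reaction: `C=[CH:6][N:5](C)C.N/[N:3]=[CH:7]/N>>C=[CH:6][CH:7](N)[N:3](N)[N:5](C)C`. This step is classed by the bonds that change in it: a carbon-carbon bond forms, a nitrogen-nitrogen bond forms, a carbon-nitrogen bond breaks and a carbon-nitrogen double bond becomes a single bond; the other members are steps that start from two molecules, taken from a public data set and computed anew, that share this pattern. The class takes in which changing bonds share an atom and leaves out all else in a structure; in size the members go up to 10 non-hydrogen atoms.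

One partner, `C=[CH:6][N:5](C)C`, is an enamine. Its nitrogen N5 carries two methyl groups and a vinyl group, and the vinyl carbon joined to N5 is C6, which bears one hydrogen and a terminal methylene. The other partner, `N/[N:3]=[CH:7]/N`, is built on a carbon-nitrogen double bond between C7 and N3. C7 bears one hydrogen and an amino group, and N3 bears an amino group of its own, so this molecule has three nitrogens, two of them joined to each other. In the step, N5-C6 breaks, C6-C7 forms, N5-N3 forms and C7-N3 drops to a single bond. The vinyl group passes from N5 to C7, and the dimethylamino nitrogen N5 passes to N3. At the saddle point, C6, C7, N3 and N5 make up a ring of four atoms. The product is `C=[CH:6][CH:7](N)[N:3](N)[N:5](C)C`: C7 now bears the vinyl group, and N3 stands in a row of three nitrogens, between N5 and its amino group.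

Gas phase, electronic energies, barriers from the separated molecules; the geometries come from B3LYP-D3(BJ)/def2-SVP. -8.4 kcal/mol: by so much this step's barrier moves from B3LYP/def2-SVP, 80.1 kcal/mol, to B3LYP-D3(BJ)/def2-SVP, 71.7 kcal/mol. Over 44 steps of the class, computed alike, that change has a median of -6.6 kcal/mol; its middle eight tenths run from -7.7 kcal/mol to -5.5 kcal/mol: this step lies under the lower end of that span. What carries over to a next step computed alike is the barrier at B3LYP/def2-SVP plus the class's median, with an allowance of 1.1 kcal/mol, as an estimate of the barrier at B3LYP-D3(BJ)/def2-SVP: of the steps counted, eight of ten or more bear that out. This step itself: 80.1 kcal/mol at B3LYP/def2-SVP against 71.7 kcal/mol at B3LYP-D3(BJ)/def2-SVP, 8.4 kcal/mol apart; with the median added 73.5 kcal/mol, 1.8 kcal/mol apart: outside the allowance. The 44 steps counted include this step.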